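Ethylthio member: `CCC[C:4]#[N+:3][S-:2].CCS[CH:8]=[CH2:7]>>CCC[C:4]1=[N:3][S:2][CH2:7][C@@H:8]1SCC`. Methylthio member: `CCC[C:4]#[N+:3][S-:2].CS[CH:8]=[CH2:7]>>CCC[C:4]1=[N:3][S:2][CH2:7][C@@H:8]1SC`.

The two reactions drawn here belong to one class: read from left to right, each is a 1,3-dipolar cycloaddition of a nitrile sulfide to an alkene.

Same in both: the nitrile sulfide, with a propyl group on C4. C4 is triple-bonded to N3, which carries the positive formal charge, and N3 is bonded to S2, which carries the negative one. Each alkene has a double bond between C8 and C7; C7 is the unsubstituted methylene end, and C8 bears one hydrogen and a sulfur substituent. Two bonds form, C4-C8 and S2-C7, and no bond breaks. C8-C7 drops to a single bond. C4-N3 is drawn triple in the nitrile sulfide and double in the product. The one changed group is the one on C8: ethylthio in the ethylthio member, methylthio in the methylthio member. It sits directly on a reacting atom, C8, one end of the new C4-C8 bond, and the ethyl or methyl part hangs on its sulfur. That sulfur is a different atom from S2. Each product is a five-membered ring with one sulfur, one nitrogen and three carbons. Going round the ring: S2, N3, C4, C8, C7. The propyl group stays on C4 and the changed group stays on C8, which is a stereocentre as drawn.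

A gap is called only where it is larger than 1.0 kcal/mol; the energies in both media rest on the geometries optimised in the gas phase; the two barriers have the same kind of zero: the separated molecules; electronic energy and the level B3LYP-D3(BJ)/def2-SVP apply to every barrier here.

The barriers in the gas phase are 3.4 kcal/mol for the ethylthio member and 5.6 kcal/mol for the methylthio member: the two lie 2.2 kcal/mol apart, and the ethylthio member has the lower barrier.

In a conductor-like polarizable continuum model of toluene the calculation gives 5.7 kcal/mol for the ethylthio member and 7.7 kcal/mol for the methylthio member, a gap of 2.0 kcal/mol with the ethylthio member as the lower.

Going from the gas phase to the conductor-like model of toluene, the barrier of the ethylthio member moves by +2.3 kcal/mol, that of the methylthio member by +2.1 kcal/mol; the gap between the two, counted as the methylthio member's barrier less the ethylthio member's, changes from +2.2 kcal/mol to +2.0 kcal/mol, by 0.2 kcal/mol.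

Across 522 counted pairs of 364 reactions in this class, a barrier's move has a median size of 1.5 kcal/mol, a gap's move one of 0.3 kcal/mol, and eight of ten gaps move by no more than 0.6 kcal/mol; 284 of the pairs have a gap that is called in the gas phase: in the conductor-like model of toluene the order is kept in 258 of these, turned round in none and too close to call in 26; this pair is among those counted.

For a further pair of this class, the gap in the conductor-like model of toluene is usually found within 0.6 kcal/mol of the gap in the gas phase; a single barrier is another matter: its median move, 1.5 kcal/mol, is at least twice the gap's, 0.3 kcal/mol; what is counted is what the change of medium does to a pair's gap, not the error of the continuum model.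

Here the gap moves by 0.2 kcal/mol, which is within the allowance of 0.6 kcal/mol; the pair's order holds: the ethylthio member has the lower barrier in the gas phase and in the conductor-like model of toluene.

How often such an estimate holds was counted on some computed cases of the class; for further cases it may hold less often.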